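`C[C:1]12C(C[C:6]1=O)C[CH:4]=[CH:5]2`

Four atoms carry the whole change: C1, C5, C4 and C6, and at the saddle point these reacting atoms form a ring of four. The reactant is `C[C:1]12C(C[C:6]1=O)C[CH:4]=[CH:5]2`. In it the carbonyl carbon C6 is bonded to C1, the carbon that bears the methyl group; C1 is bonded to C5, and C5 is doubly bonded to C4.

What has to happen to reach `C[C:1]1=[CH:5][CH:4]2CC1C[C:6]2=O`? The carbonyl carbon moves from one end of the three-carbon unit C1, C5, C4 to the other. C6-C1 breaks. C4-C6 forms. C4-C5 drops to a single bond, and C1-C5 rises to a double bond. The methyl group ends up on a carbon of the double bond, and the carbonyl group stays as it is drawn.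

What happens to the rings of the drawn molecules? In the reactant, C6 lies in a ring of four carbons that shares one bond with a ring of five carbons. In the product, C6 lies in a bridged skeleton whose double bond is in a ring of five carbons.

How high is the saddle point, and how far does the answer depend on the level at which the energy is evaluated? A convention comes before any number: barriers are counted from the minimum at the reactant end of the path; unless something else is named they are given in electronic energy, in the gas phase, at B3LYP-D3(BJ)/def2-SVP.

What does each level give for the climb? For this acyl shift, keeping the structures of the saddle point and of the minima on both sides as B3LYP-D3(BJ)/def2-SVP gave them, the barrier in electronic energy above the minimum at the reactant end of the path in the gas phase is 48.0 kcal/mol at B3LYP-D3(BJ)/def2-SVP, 49.6 kcal/mol at M06-2X/def2-TZVP and 51.7 kcal/mol at ωB97M-V/def2-TZVP.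

How does the first of the two single-point levels stand against the level of the geometry? As computed, in electronic energy in the gas phase, the change from B3LYP-D3(BJ)/def2-SVP to M06-2X/def2-TZVP//B3LYP-D3(BJ)/def2-SVP raises the barrier, counted from the minimum at the reactant end of the path, by 1.6 kcal/mol.

And the second? Here, in electronic energy in the gas phase, the change from B3LYP-D3(BJ)/def2-SVP to ωB97M-V/def2-TZVP//B3LYP-D3(BJ)/def2-SVP raises the barrier, counted from the minimum at the reactant end of the path, by 3.7 kcal/mol.

Where does the product end of the path lie? The level of the geometry yields a reaction energy of -7.6 kcal/mol in electronic energy between the minima at the two ends of the path at B3LYP-D3(BJ)/def2-SVP in the gas phase.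

What do the other two levels make of it? The next level returns a reaction energy of -8.5 kcal/mol in electronic energy between the minima at the two ends of the path at M06-2X/def2-TZVP//B3LYP-D3(BJ)/def2-SVP in the gas phase.

The remaining level comes out with a reaction energy of -8.7 kcal/mol in electronic energy between the minima at the two ends of the path at ωB97M-V/def2-TZVP//B3LYP-D3(BJ)/def2-SVP in the gas phase.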